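In the step `COC[C@@H:3]1[CH2:6][C:7](OC)=[N:9]1>>COC/[CH:3]=[N:9]/[C:7](OC)=[CH2:6]`, a methoxymethyl group sits on C3 and a methoxy group on C7, and C6 is a methylene group between these two carbons. The reactant is a ring of four atoms. C3 is bonded to N9 and C6, and C7 carries a double bond to N9. Across the arrow, C6-C3 breaks, C6-C7 rises to a double bond, N9-C3 rises to a double bond, and C7-N9 drops to a single bond. The two groups stay on C3 and C7 in the open chain of the product. As drawn, from left to right, this step is a four-electron ring opening of a 1-azetine.

The saddle point and the minima on both sides were optimised at B3LYP-D3(BJ)/def2-SVP, and every other level in this discussion is a single point on those geometries. How high does the saddle point lie, how far does that number differ from level to level, and what does each level give for the energy between the two sides? Barriers are counted from the reactant at its lowest located minimum; unless something else is named they are given in electronic energy, in the gas phase, at B3LYP-D3(BJ)/def2-SVP. The ring opening meets a 35.7 kcal/mol barrier in electronic energy above the reactant at its lowest located minimum at B3LYP-D3(BJ)/def2-SVP in the gas phase. For the two sides, the calculation gives a reaction energy of 0.9 kcal/mol in electronic energy between the separate, relaxed molecules of the two sides at B3LYP-D3(BJ)/def2-SVP in the gas phase.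

The first single point exchanges the basis set and gives a 33.9 kcal/mol barrier in electronic energy above the reactant at its lowest located minimum at B3LYP-D3(BJ)/def2-TZVP//B3LYP-D3(BJ)/def2-SVP in the gas phase. The two sides then stand at a reaction energy of -0.8 kcal/mol in electronic energy between the separate, relaxed molecules of the two sides at B3LYP-D3(BJ)/def2-TZVP//B3LYP-D3(BJ)/def2-SVP in the gas phase. Going from B3LYP-D3(BJ)/def2-SVP to B3LYP-D3(BJ)/def2-TZVP//B3LYP-D3(BJ)/def2-SVP, in electronic energy in the gas phase, lowers the barrier, counted from the reactant at its lowest located minimum, by 1.8 kcal/mol.

The basis set now returns to that of the geometry and the functional is exchanged, which gives a 39.3 kcal/mol barrier in electronic energy above the reactant at its lowest located minimum at PBE0-D3(BJ)/def2-SVP//B3LYP-D3(BJ)/def2-SVP in the gas phase. Between the two sides this single point has a reaction energy of 6.7 kcal/mol in electronic energy between the separate, relaxed molecules of the two sides at PBE0-D3(BJ)/def2-SVP//B3LYP-D3(BJ)/def2-SVP in the gas phase. Going from B3LYP-D3(BJ)/def2-SVP to PBE0-D3(BJ)/def2-SVP//B3LYP-D3(BJ)/def2-SVP, in electronic energy in the gas phase, raises the barrier, counted from the reactant at its lowest located minimum, by 3.6 kcal/mol. A further functional on that basis set yields a 41.1 kcal/mol barrier in electronic energy above the reactant at its lowest located minimum at ωB97X-D/def2-SVP//B3LYP-D3(BJ)/def2-SVP in the gas phase. Its counterpart for the two sides is a reaction energy of 7.0 kcal/mol in electronic energy between the separate, relaxed molecules of the two sides at ωB97X-D/def2-SVP//B3LYP-D3(BJ)/def2-SVP in the gas phase. Going from B3LYP-D3(BJ)/def2-SVP to ωB97X-D/def2-SVP//B3LYP-D3(BJ)/def2-SVP, in electronic energy in the gas phase, raises the barrier, counted from the reactant at its lowest located minimum, by 5.4 kcal/mol.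

Two remaining levels pair one further functional with two basis sets. The first of them gives a 40.5 kcal/mol barrier in electronic energy above the reactant at its lowest located minimum at M06-2X/6-31G(d)//B3LYP-D3(BJ)/def2-SVP in the gas phase. Across the reaction it has a reaction energy of 5.5 kcal/mol in electronic energy between the separate, relaxed molecules of the two sides at M06-2X/6-31G(d)//B3LYP-D3(BJ)/def2-SVP in the gas phase. Going from B3LYP-D3(BJ)/def2-SVP to M06-2X/6-31G(d)//B3LYP-D3(BJ)/def2-SVP, in electronic energy in the gas phase, raises the barrier, counted from the reactant at its lowest located minimum, by 4.8 kcal/mol. The second comes to a 39.1 kcal/mol barrier in electronic energy above the reactant at its lowest located minimum at M06-2X/6-311+G(d,p)//B3LYP-D3(BJ)/def2-SVP in the gas phase. For the two sides there is a reaction energy of 4.2 kcal/mol in electronic energy between the separate, relaxed molecules of the two sides at M06-2X/6-311+G(d,p)//B3LYP-D3(BJ)/def2-SVP in the gas phase. Going from B3LYP-D3(BJ)/def2-SVP to M06-2X/6-311+G(d,p)//B3LYP-D3(BJ)/def2-SVP, in electronic energy in the gas phase, raises the barrier, counted from the reactant at its lowest located minimum, by 3.4 kcal/mol.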